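`[H]/N=[C:1](/[N:8]=[C:5](\C)N)[C:9](N)=O`

A: Start with the ring of four reacting atoms at the saddle point: C9, C1, N8 and C5. The reactant is `[H]/N=[C:1](/[N:8]=[C:5](\C)N)[C:9](N)=O`. C9 is the carbon of the amide group and is bonded to C1. C1 is bonded to N8, and N8 to C5, which also carries a methyl group and an amino group.

B: And the product?

A: `C[C:5](N)([N:8]=[C:1]=N)[C:9](N)=O`. The amide carbon has changed its partner. C9-C1 breaks and C9-C5 forms. C5-N8 drops to a single bond, and C1-N8 rises to a double bond. So C5 ends with four single bonds, and C1 with two double bonds to nitrogen.

B: One bond made, one bond broken, and the amide group crosses over N8. How high is the saddle point for that shift, and where does the product end lie against the reactant end?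

A: A convention comes before any energy: what follows is electronic energy at B3LYP-D3(BJ)/def2-SVP in the gas phase wherever nothing else is named, with each barrier counted from the minimum at the reactant end of the path. The geometries of the saddle point and of the minima on both sides were optimised there, and every other level is a single point on them. For the climb the calculation gives a 76.6 kcal/mol barrier in electronic energy above the minimum at the reactant end of the path at B3LYP-D3(BJ)/def2-SVP in the gas phase.

B: And the product end?

A: The optimised minima yield a reaction energy in electronic energy between the minima at the two ends of the path at B3LYP-D3(BJ)/def2-SVP in the gas phase that comes to 20.8 kcal/mol.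

B: What does the dispersion term contribute to the climb?

A: With that term left out, the same structures show a 78.2 kcal/mol barrier in electronic energy above the minimum at the reactant end of the path at B3LYP/def2-SVP//B3LYP-D3(BJ)/def2-SVP in the gas phase. Said as a difference, at B3LYP-D3(BJ)/def2-SVP, in electronic energy, the D3(BJ) dispersion term lowers the barrier, counted from the minimum at the reactant end of the path, by 1.6 kcal/mol.

B: Next a different functional with a different basis set. What does the saddle point cost there?

A: The single points come out as a 77.8 kcal/mol barrier in electronic energy above the minimum at the reactant end of the path at M06-2X/def2-TZVP//B3LYP-D3(BJ)/def2-SVP in the gas phase. Against the geometry's own level, going from B3LYP-D3(BJ)/def2-SVP to M06-2X/def2-TZVP//B3LYP-D3(BJ)/def2-SVP, in electronic energy in the gas phase, raises the barrier, counted from the minimum at the reactant end of the path, by 1.2 kcal/mol.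

B: And its reaction energy?

A: At this level the two ends are separated by a reaction energy in electronic energy between the minima at the two ends of the path at M06-2X/def2-TZVP//B3LYP-D3(BJ)/def2-SVP in the gas phase that comes to 17.4 kcal/mol.

B: One level remains.

A: Its single points on the two minima leave a reaction energy in electronic energy between the minima at the two ends of the path at ωB97M-V/def2-TZVP//B3LYP-D3(BJ)/def2-SVP in the gas phase that comes to 18.2 kcal/mol. For the climb they put a 77.8 kcal/mol barrier in electronic energy above the minimum at the reactant end of the path at ωB97M-V/def2-TZVP//B3LYP-D3(BJ)/def2-SVP in the gas phase.

B: And the shift against the geometry's own level?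

A: Here, going from B3LYP-D3(BJ)/def2-SVP to ωB97M-V/def2-TZVP//B3LYP-D3(BJ)/def2-SVP, in electronic energy in the gas phase, raises the barrier, counted from the minimum at the reactant end of the path, by 1.2 kcal/mol.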